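`Clc1ccccc1[N:4]=[N+:6]=[N-:1].c1cc([C:2]#[CH:3])co1`

Look first at what stays the same in both reactions. The alkyne partner is `[CH:3]#[C:2]c1ccoc1`, with the furan ring on C2 and a terminal hydrogen on C3. The other partner is an azide, with the chain N4, N6, N1. In both reactions two bonds form, N4-C3 and N1-C2, and the azide chain closes a triazole ring with C2 and C3. You can follow the labels in the 2-chlorophenyl member, `Clc1ccccc1[N:4]=[N+:6]=[N-:1].c1cc([C:2]#[CH:3])co1>>Clc1ccccc1-[n:4]1[n:6][n:1][c:2](-c2ccoc2)[cH:3]1`, and in the methylsulfonyl member, `CS(=O)(=O)[N:4]=[N+:6]=[N-:1].c1cc([C:2]#[CH:3])co1>>CS(=O)(=O)[n:4]1[n:6][n:1][c:2](-c2ccoc2)[cH:3]1`.

So what has been changed? Just the group on N4. In the 2-chlorophenyl member, N4 is bonded to a benzene ring carbon, and chlorine stands on the neighbouring ring carbon. In the methylsulfonyl member, N4 is bonded to sulfur, which carries two oxygens and a methyl group. N4 is one end of the new bond N4-C3: the change sits directly on a reacting atom.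

That leaves you with some open questions. What happens to the barrier when this group is swapped? What happens at N4 itself, at N1 on the other end of the azide, and in the two new bonds?

Unless something else is named, barriers are counted from the separated molecules and given in electronic energy, in the gas phase, at ωB97M-V/def2-TZVP//B3LYP-D3(BJ)/def2-SVP. In the calculation, from the methylsulfonyl member to the 2-chlorophenyl member the barrier in electronic energy above the separated molecules at ωB97M-V/def2-TZVP//B3LYP-D3(BJ)/def2-SVP in the gas phase goes down by 1.9 kcal/mol, from 19.9 kcal/mol to 18.0 kcal/mol.

Now look inside each member's transition state. By bond order is meant the Wiberg bond order in the IAO basis, by charge the IAO charge, at B3LYP-D3(BJ)/def2-SVP. Start with the atom that carries the group. What charge sits on N4? The charge on N4 at the transition state of the 2-chlorophenyl member, -0.17 e, is more positive than that at the transition state of the methylsulfonyl member, -0.45 e.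

Move along the azide to N1, the atom that bonds to C2. What do you find there? The charge on N1 at the transition state of the methylsulfonyl member, -0.11 e, is more positive than that at the transition state of the 2-chlorophenyl member, -0.15 e.

How do the two new bonds compare within each member? N4-C3 and N1-C2 are about equally far along at the transition state of the methylsulfonyl member, and at the transition state of the 2-chlorophenyl member, N1-C2 and N4-C3 are about equally far along. Now set the members side by side: the two members are about the same in the share of its change in bond order that N4-C3 has made, the share of its change in bond order that N1-C2 has made, the charge on C3 and the charge on C2, all at the transition state. And where on the path does the saddle point stand? The transition state is early in both members.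

Where does each step end? Both end in a triazole, `Clc1ccccc1-n1cc(-c2ccoc2)nn1` for the 2-chlorophenyl member and `CS(=O)(=O)n1cc(-c2ccoc2)nn1` for the methylsulfonyl member. For these products, the reaction energy in electronic energy between the separate, relaxed molecules of the two sides at ωB97M-V/def2-TZVP//B3LYP-D3(BJ)/def2-SVP in the gas phase for the 2-chlorophenyl member, -73.5 kcal/mol, is lower than that for the methylsulfonyl member, -66.4 kcal/mol.

Finally, turn to the method that produced the geometries. The barrier in electronic energy above the separated molecules at B3LYP-D3(BJ)/def2-SVP in the gas phase for the methylsulfonyl member, 13.7 kcal/mol, and that for the 2-chlorophenyl member, 13.0 kcal/mol, are about the same.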